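`[C:3](=[O:2])([c:8]1[cH:10][nH]c2ccccc12)[N:9]([C@H:6]([C:5]([NH:7]C(C)(C)C)=O)[c:1]1cnccc1)[CH:4]1CC1`

A cyclopropyl ring on C4, the branched carbon C6 and an indole ring on C8 are the neighbours to watch in the amide you asked about. C6 in turn holds a pyridine ring through C1 and another amide through C5, whose nitrogen N7 bears a tert-butyl group. Here it is: `[C:3](=[O:2])([c:8]1[cH:10][nH]c2ccccc12)[N:9]([C@H:6]([C:5]([NH:7]C(C)(C)C)=O)[c:1]1cnccc1)[CH:4]1CC1`

The motion is a turn about the bond from carbon to nitrogen in a tertiary amide. Picture C3, with its oxygen O2 and the indole, spinning against N9 and the groups that nitrogen carries. A neural network potential named OrbMol v2 gave structures and energies.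

The drawing leaves several things open. Which group on N9 sits on the side of O2 at each end? Where do the groups on N9 stand at the top? What happens to the C3-N9 bond and to the geometry at N9 on the way? Do neighbouring bonds join in? And what does the trip cost?

Take the ends first. The side of O2 is held by C4 in the form it leaves and by C6 in the form it reaches. At the transition state both groups on N9 lean toward O2, one on each face of the carbonyl plane. Now follow the torsions. In the form it leaves the torsion angle O2-C3-N9-C6 is about 135°, at the saddle point 69°, in the form it reaches about 15°. At the saddle point the dihedral angle O2-C3-N9-C4 comes to -69°; it is about -10° in the form it leaves and about -130° in the form it reaches.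

Next, look at the amide core. In the form it leaves C3-N9 is 1.39 Å, at the saddle point 1.44 Å, in the form it reaches 1.39 Å. The sum of the three bond angles at N9 is 351° in the form it leaves, about 345° in the transition state and 351° in the form it reaches. C3-O2 passes from 1.22 Å in the form it leaves to 1.22 Å at the transition state and to 1.23 Å in the form it reaches.

Then look past the core, first to the arm on C6. C5-C6 turns as well on the way. The torsion angle N7-C5-C6-C1 is about 125° in the form it leaves, 171° in the transition state and about -165° in the form it reaches. Now the indole side. C3-C8 turns as well on the way. The departure from flat about C3-C8 is about 35° in the form it leaves, about 0° at the saddle point and about 40° in the form it reaches.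

That leaves the energy. Numbers mean gas-phase electronic energy, measured from the starting minimum. The trip over the top costs an 8.7 kcal/mol barrier. A single starting conformer underlies the barrier. The end lies 3.2 kcal/mol above the start, leaving a barrier of 5.5 kcal/mol for the way back. Only one of the two paths over the top was calculated. Keep in mind where these numbers come from. OrbMol v2 approximates ωB97M-V with def2-TZVPD.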